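Bonds to keep straight in `C[C:9](C)=[CH2:7].C[NH:5][CH2:4]C>>C/[N:5]=[CH:4]/C.C[CH:9](C)[CH3:7]`: C9-H4 and C7-H5 form, H4-C4 and H5-N5 break. C4-N5 rises to a double bond, and C9-C7 drops to a single bond.

Reading the labels: the amine gives up two hydrogens, H5 from N5 and H4 from C4, the carbon next to N5 that also carries a methyl group. N5 keeps its own methyl group, and C4 keeps its methyl group and one further hydrogen. The alkene takes both: H4 goes to C9, the carbon with the two methyl groups, and H5 goes to C7, the methylene end. Only hydrogens pass between the two molecules.

At the saddle point the reacting atoms form a ring of six atoms: C9, H4, C4, N5, H5 and C7. That saddle point and the minima on both sides were optimised at B3LYP-D3(BJ)/def2-SVP. The other two levels here, B3LYP/def2-SVP and M06-2X/def2-TZVP, are single points on those geometries.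

One saddle point, three levels. What happens to the barrier on leaving the geometry's own level, and by how much at each of the others? How high is the barrier at each level? And what does the reaction energy come to at each?

For these notes, energies are given in electronic energy at B3LYP-D3(BJ)/def2-SVP in the gas phase, unless something else is named, and a barrier is counted from the separated molecules.

Shifts go down here before any absolute value. For the level with the same basis set, going from B3LYP-D3(BJ)/def2-SVP to B3LYP/def2-SVP//B3LYP-D3(BJ)/def2-SVP, in electronic energy in the gas phase, raises the barrier, counted from the separated molecules, by 7.0 kcal/mol. For the remaining level, going from B3LYP-D3(BJ)/def2-SVP to M06-2X/def2-TZVP//B3LYP-D3(BJ)/def2-SVP, in electronic energy in the gas phase, raises the barrier, counted from the separated molecules, by 8.6 kcal/mol.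

Now the barriers themselves. On the geometries optimised at B3LYP-D3(BJ)/def2-SVP, the saddle point's and those of the minima on both sides, the barrier in electronic energy above the separated molecules in the gas phase comes to 34.9 kcal/mol at B3LYP-D3(BJ)/def2-SVP, 41.8 kcal/mol at B3LYP/def2-SVP and 43.5 kcal/mol at M06-2X/def2-TZVP.

Then the other end of the step, with products and reactants each taken apart. The calculation yields a reaction energy in electronic energy between the separate, relaxed molecules of the two sides at B3LYP-D3(BJ)/def2-SVP in the gas phase that comes to -9.2 kcal/mol. Next comes a reaction energy in electronic energy between the separate, relaxed molecules of the two sides at B3LYP/def2-SVP//B3LYP-D3(BJ)/def2-SVP in the gas phase that comes to -9.2 kcal/mol. The last entry in my notes is a reaction energy in electronic energy between the separate, relaxed molecules of the two sides at M06-2X/def2-TZVP//B3LYP-D3(BJ)/def2-SVP in the gas phase that comes to -8.1 kcal/mol.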